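`C[N:5]([C:8](c1cccc(Cl)c1)=[O:7])[SiH:3](C)C>>C/[N:5]=[C:8](\c1cccc(Cl)c1)[O:7][SiH:3](C)C`

`C[N:5]([C:8](C(F)F)=[O:7])[SiH:3](C)C>>C/[N:5]=[C:8](\C(F)F)[O:7][SiH:3](C)C`

The two reactions drawn here belong to one class: read from left to right, each is a 1,3-shift of a silyl group from nitrogen to oxygen.

The two reactants differ at a single position: the group on C8 is a 3-chlorophenyl group in the 3-chlorophenyl member and a difluoromethyl group in the difluoromethyl member. Each reactant is an amide whose nitrogen, N5, bears a methyl group and a dimethylsilyl group; C8 is the carbonyl carbon and O7 the carbonyl oxygen. Si3 carries two methyl groups and one hydrogen, and these stay on it in the product. In both members the new bond Si3-O7 forms and Si3-N5 breaks. N5-C8 rises to a double bond, and C8-O7 drops to a single bond. The changed group is attached directly to C8. That atom stands next to N5 and O7, the two atoms that exchange Si3, and it keeps the same three neighbours: N5, O7 and the group. In the 3-chlorophenyl member the chlorine stands at the meta position of the ring relative to C8. In the difluoromethyl member the carbon attached to C8 bears two fluorine atoms and one hydrogen. Each product is a silyl imidate: N5 is an imine nitrogen that keeps its methyl group, and O7 bears the dimethylsilyl group.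

The barriers are given at B3LYP-D3(BJ)/def2-SVP, in the gas phase, all of them; either member's barrier starts from the reactant at its lowest located minimum; each structure is optimised at B3LYP-D3(BJ)/def2-SVP, and the harmonic frequencies are computed on it at the same level; which barrier is the lower is said only for gaps over 1.0 kcal/mol; a free energy here means 298.15 K and an ideal gas at 1 atm for every molecule. In electronic energy the calculation gives 14.4 kcal/mol for the 3-chlorophenyl member and 18.4 kcal/mol for the difluoromethyl member; between the two lies a gap of 4.0 kcal/mol, the 3-chlorophenyl member being the lower. For the 3-chlorophenyl member the barrier in free energy is 14.5 kcal/mol, for the difluoromethyl member it is 17.2 kcal/mol; the 3-chlorophenyl member's is the lower by 2.7 kcal/mol. Between electronic energy and free energy the two barriers move by +0.1 kcal/mol (the 3-chlorophenyl member) and -1.2 kcal/mol (the difluoromethyl member); with its sign, as the difluoromethyl member's barrier less the 3-chlorophenyl member's, the gap reads +4.0 kcal/mol and then +2.7 kcal/mol: a move of 1.3 kcal/mol. For the 236 pairs counted in this class, which 163 reactions make up, 0.6 kcal/mol is the median size of a barrier's move and 0.5 kcal/mol that of a gap's; eight of ten gaps move by 1.2 kcal/mol or less; where the gap is called in electronic energy, in 158 pairs, the order holds in free energy in 127, turns in 2 and is too close to call in 29; this pair is one of those counted. Turning to a further pair of the class, take the gap in electronic energy as the estimate of the gap in free energy, usually to within 1.2 kcal/mol; against a gap's 0.5 kcal/mol, a barrier's own median move is 0.6 kcal/mol: more, but not twice as much; these numbers are on the change of the kind of energy alone, not on how true the harmonic treatment is. This pair's gap moves by 1.3 kcal/mol, beyond the allowance of 1.2 kcal/mol; the order of the two holds, with the 3-chlorophenyl member the lower in electronic energy as in free energy.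

How often such an estimate holds was counted on some computed cases of the class; for further cases it may hold less often.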